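The forecaster's first look went to the charges in this drawing: `c1(c[nH]c2c1nc[nH]c2=O)C[N:9](CCC[CH2:6][Br:1])C[C@@H]([C@H](O)CO)CO>>O=c1c2[nH]cc(c2nc[nH]1)C[N+:9]1(C[C@@H]([C@@H](CO)O)CO)[CH2:6]CCC1.[Br-:1]`. The forecaster reasoned that a neutral molecule would become a separated charge pair. It thought that only the molecule itself could stabilise that charge, and that this should push the barrier up and make the transition state late.

What happens here is a displacement of bromide by an amine of the same chain, which closes a ring. On the drawing, N9 carries three carbon arms: a methylene group on the heterocycle, a four-carbon chain whose terminal carbon C6 bears Br1, and a branched chain with three hydroxyl groups. The new bond is N9-C6, and C6-Br1 breaks to give bromide. In the product a five-membered ring holds the nitrogen, and the nitrogen carries a positive charge.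

The forecaster expected several features to bring the barrier down. The tertiary amine should be a good nucleophile, and C6 should be a primary carbon with easy access. Closing a five-membered ring should help too, though the tether might bend the attack away from a straight line. The forecaster judged the three hydroxyl groups and the ring N-H groups to be the most important factor. They could reach the departing bromide and should ease its growing negative charge. The positive nitrogen should also stay close to the bromide, which would keep the charge separation small. For a late transition state, the forecaster reasoned that the carbon-bromine bond should be strongly stretched. It expected the forming nitrogen-carbon bond to be fairly advanced but longer than in the product.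

Now for the calculation. The origin of the energies and geometries is the neural network potential OrbMol v2. The zero is the reactant-side minimum, in gas-phase electronic energy, save where noted. The calculation puts the step at a 27.9 kcal/mol barrier. The blind forecast of 23.0 kcal/mol for the barrier proved 4.9 kcal/mol too low. The same step carries a -4.7 kcal/mol reaction energy, between the two end minima, the products lying together as an ion pair. A single starting conformer underlies the barrier.

Two computed lengths give the scale for the bonds: C6-Br1 at 1.96 Å at the start of the path, and N9-C6 at 1.51 Å at the product end of the path. Wiberg bond orders come from GFN2-xTB. The two changing bonds show a bond order of 0.34 for N9-C6 at the saddle point and a bond order of 0.52 for C6-Br1. For the forming bond, the optimised structure shows an N9-C6 length of 2.05 Å in the transition structure. The guess of 2.05 Å for N9-C6 turned out right to the printed digit. On the leaving side, the geometry shows a C6-Br1 separation of 2.54 Å in the transition state. The guess of 2.60 Å for C6-Br1 proved 0.06 Å too long. The potential mimics ωB97M-V/def2-TZVPD.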